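Note to self on `CC[CH:5]=[N+:1]=[N-:6].FC(F)(F)[N:4]=[CH2:8]>>CC[C@@H:5]1[N:1]=[N:6][N:4](C(F)(F)F)[CH2:8]1`: the bonds to make are C5-C8 and N6-N4. Nothing breaks outright as drawn. C5-N1 drops to a single bond, and C8-N4 drops to a single bond. Closing the two new bonds gives a five-membered ring of C5, N1, N6, N4 and C8, with the ethyl group on C5 and the trifluoromethyl group on N4. The step drawn here, read from left to right, is a 1,3-dipolar cycloaddition of a diazo compound to an imine.

The saddle point and the minima on both sides were optimised at B3LYP-D3(BJ)/def2-SVP. At the saddle point the reacting atoms form a ring of five atoms. Every other level below is a single point on those geometries.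

Open questions for later me: how high is the saddle point at the geometry's own level? What do the two other levels give for the same structures? How far does each barrier lie from the reference?

For everything that comes next: energies are given in electronic energy at B3LYP-D3(BJ)/def2-SVP in the gas phase and a barrier is counted from the separated molecules, unless something else is named. Start at the geometry's own level, where the calculation has a 2.9 kcal/mol barrier above the separated molecules, in electronic energy at B3LYP-D3(BJ)/def2-SVP in the gas phase. The next single point gives a 4.3 kcal/mol barrier above the separated molecules, in electronic energy at ωB97X-D/6-311+G(d,p)//B3LYP-D3(BJ)/def2-SVP in the gas phase. The remaining single point comes to a 6.6 kcal/mol barrier above the separated molecules, in electronic energy at ωB97X-D/def2-TZVP//B3LYP-D3(BJ)/def2-SVP in the gas phase.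

Now the far end of the step, the product against the two reactants, in the same order of levels. The geometry's own level has a reaction energy that comes to -29.5 kcal/mol between the separate, relaxed molecules of the two sides, in electronic energy at B3LYP-D3(BJ)/def2-SVP in the gas phase. The next single point gives a reaction energy that comes to -32.9 kcal/mol between the separate, relaxed molecules of the two sides, in electronic energy at ωB97X-D/6-311+G(d,p)//B3LYP-D3(BJ)/def2-SVP in the gas phase. The remaining one has a reaction energy that comes to -31.1 kcal/mol between the separate, relaxed molecules of the two sides, in electronic energy at ωB97X-D/def2-TZVP//B3LYP-D3(BJ)/def2-SVP in the gas phase.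

Back to the barrier, to set each single point against the reference. With B3LYP-D3(BJ)/def2-SVP as the reference, ωB97X-D/6-311+G(d,p)//B3LYP-D3(BJ)/def2-SVP gives a barrier, counted from the separated molecules, that is 1.4 kcal/mol higher, in electronic energy in the gas phase. Taking the other single point in turn, with B3LYP-D3(BJ)/def2-SVP as the reference, ωB97X-D/def2-TZVP//B3LYP-D3(BJ)/def2-SVP gives a barrier, counted from the separated molecules, that is 3.7 kcal/mol higher, in electronic energy in the gas phase.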